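As a synthetic chemist I start with the drawing. The azide `C[N:6]=[N+:4]=[N-:8]` carries a methyl group on N6, the nitrogen at one end of its chain. N4 in the middle bears the formal positive charge, and N8 at the other end bears the formal negative charge and has no substituent. The alkyne `[CH:3]#[C:5]c1ccoc1` has a furan ring on C5, attached through a ring carbon that is not next to the ring oxygen. C3, the other carbon of the triple bond, carries just its hydrogen.

The whole reaction as drawn is `C[N:6]=[N+:4]=[N-:8].c1cc([C:5]#[CH:3])co1>>C[n:6]1[n:4][n:8][c:5](-c2ccoc2)[cH:3]1`. As drawn, from left to right, this step is a 1,3-dipolar cycloaddition of an azide to an alkyne.

Two bonds form. N6-C3 joins the nitrogen with the methyl group to the carbon with the hydrogen, and N8-C5 joins the unsubstituted end of the azide to the carbon with the furan ring. C3-C5 is drawn as a triple bond in the alkyne, and N6-N4 and N4-N8 are drawn as double bonds in the azide. In the product, N6, N4, N8, C5 and C3 make up a ring of five atoms, with the methyl group on N6 and the furan ring on C5. No atom leaves, no hydrogen moves, and the furan ring goes through the drawing unchanged.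

Two conventions are needed for the path. For the bonds, by bond order is meant the Wiberg bond order in the IAO basis. For the energies, the setting, unless another is named: electronic energy, B3LYP-D3(BJ)/def2-SVP, the gas phase, with a barrier measured from the complex of the two partners.

The atoms to watch are N6 and C3 on one side of the new ring, and N8 and C5 on the other. At 4% of the stretch of the path in which the bonds change, the electronic energy at B3LYP-D3(BJ)/def2-SVP in the gas phase is 13.8 kcal/mol above the complex of the two partners, with N6-C3 at 2.42 Å (bond order 0.09), N8-C5 at 2.56 Å (0.07).

Where does the transition state lie? The transition state is reached at 29% of the stretch of the path in which the bonds change.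

Look again at N6, C3, N8 and C5. At 29% of the stretch of the path in which the bonds change, the electronic energy at B3LYP-D3(BJ)/def2-SVP in the gas phase is 19.2 kcal/mol above the complex of the two partners, with N6-C3 at 2.15 Å (bond order 0.29), N8-C5 at 2.26 Å (0.27).

How high is the barrier? The step has a barrier that comes to 19.2 kcal/mol above the complex of the two partners, in electronic energy at B3LYP-D3(BJ)/def2-SVP in the gas phase. Next to it stands a barrier that comes to 23.2 kcal/mol above the complex of the two partners, in electronic energy at ωB97M-V/def2-TZVP//B3LYP-D3(BJ)/def2-SVP in the gas phase.

How far have the bond changes come at the transition state? Judged by how far the bond changes have come at the transition state, 22% on average (under 40% early, over 60% late), the transition state is early; the per cent of the stretch says where it lies on the way, which is another measure. The path runs in one stage.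

From the point at 29% of the stretch of the path in which the bonds change, the energy has 89.1 kcal/mol yet to fall to the minimum at the product end of the path. The step has a reaction energy that comes to -69.9 kcal/mol between the minima at the two ends of the path, in electronic energy at B3LYP-D3(BJ)/def2-SVP in the gas phase.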